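Which bonds have to be made and broken in `CC(=O)c1ccc(C[S:5][O:1][CH2:6][C:9]#[CH:8])cc1>>CC(=O)c1ccc(C[S@@:5]([CH:8]=[C:9]=[CH2:6])=[O:1])cc1`? C8-S5 has to form and C6-O1 has to break.

As drawn, from left to right, this step is a [2,3]-sigmatropic rearrangement of a propargylic sulfenate to an allenyl sulfoxide.

What does the reactant carry at its sulfur and oxygen? S5 has two single bonds, one to O1 and one to a benzylic methylene group. The benzene ring behind that methylene group bears an acetyl group in the para position. O1 has two single bonds as well, one to S5 and one to C6.

What lies on the other side of the oxygen? C6 is a methylene carbon with two hydrogens, and it is joined to C9. C9 and C8 are the two carbons of a terminal alkyne, and C8 bears the one alkyne hydrogen. The chain S5, O1, C6, C9, C8 therefore has sulfur at one end and the alkyne terminus at the other.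

What shape do the reacting atoms take on the way? At the transition state they form a ring of five atoms.

What is new in the product? C8 now bears S5, its one hydrogen and a double bond to C9, as C8-C9 drops to a double bond. C9-C6 rises to a double bond, and C6 is the methylene end of an allene. O1-S5 rises to a double bond, and S5 is now a sulfoxide sulfur, drawn with a defined configuration.

Geometries from B3LYP-D3(BJ)/def2-SVP; on them electronic energies in the gas phase, barriers from the reactant at its lowest located minimum.

The barrier of this step: 25.4 kcal/mol at B3LYP/def2-SVP; 21.5 kcal/mol at B3LYP-D3(BJ)/def2-SVP; the move, -3.9 kcal/mol.

For that change the class's median is -2.5 kcal/mol over 72 steps computed alike; eight of ten lie between -4.0 kcal/mol and -1.1 kcal/mol; this step lies inside that span.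

With the median of the class added, the barrier at B3LYP/def2-SVP met the one at B3LYP-D3(BJ)/def2-SVP within 1.5 kcal/mol in eight of ten or more of the counted steps; the same sum and allowance serve for a next step computed alike.

With nothing added this step's barriers at B3LYP/def2-SVP and at B3LYP-D3(BJ)/def2-SVP lie 3.9 kcal/mol apart; adding the median gives 22.9 kcal/mol and leaves 1.4 kcal/mol: within the allowance.

The 72 steps counted include this step.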